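At the reactant end of the path, before any bond has started to change, stands the formate ester on the left of this scheme: `Clc1cccc([C@@H:8]([CH3:1])[O:4][CH:2]=[O:9])c1>>Clc1cccc([CH:8]=[CH2:1])c1.[O:4]=[CH:2][OH:9]`. The step drawn here, read from left to right, is an ester pyrolysis (syn elimination of an acid from a carboxylic or carbonic ester).

In the ester as drawn, C8 is a secondary benzylic carbon and a stereocentre. It bears four different groups: one hydrogen, the methyl carbon C1, the ester oxygen O4 and a benzene ring. That ring has six carbons, and a chlorine atom stands on it meta to the ring carbon that holds C8. C1 carries three hydrogens, and H1 is one of them. O4 links C8 to C2, the formyl carbon, which bears one hydrogen and the carbonyl oxygen O9. No group other than that hydrogen sits on C2.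

The reacting atoms are H1, C1, C8, O4, C2 and O9, and in the reactant they make an open chain: H1 on C1, C1 on C8, C8 on O4, O4 on C2, C2 on O9. The two ends of that chain, H1 and O9, are unbonded as drawn. H1-O9 forms, and this is the one new bond of the step. H1-C1 breaks and C8-O4 breaks. C1-C8 rises to a double bond. O4-C2 rises to a double bond, and C2-O9 drops to a single bond. The two oxygens thus exchange roles: the ester oxygen O4 ends as the carbonyl oxygen of formic acid `[O:4]=[CH:2][OH:9]`, and O9 ends as its hydroxyl oxygen, bearing the former H1. The other fragment is the alkene `[CH2:1]=[CH:8]c1cccc(Cl)c1`: C8 keeps its hydrogen and the chlorinated ring, C1 keeps two hydrogens as a methylene end, and the stereocentre at C8 is gone. One molecule goes in and two come out.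

At the saddle point the six reacting atoms form a ring. The path traced down from that saddle point reaches the ester at one end and the two products at the other. The drawings name the bonds that change; they leave open how far each has come at that point, and how the energy runs along the path.

At B3LYP-D3(BJ)/def2-SVP in the gas phase: electronic energies, counted from the minimum at the reactant end of the path; a bond's progress is the share made of its change in Wiberg bond order between the path's two ends. The barrier comes to 41.3 kcal/mol, the reaction energy to +8.7 kcal/mol. The saddle point in numbers: H1-O9 1.40 Å (bond order 0.30), H1-C1 1.26 Å (bond order 0.54) and C8-O4 2.17 Å (bond order 0.26). At the saddle point the three forming and breaking bonds have come 51% of their way on the mean; its class, 208 steps computed alike, has a median of 53%, with eight of ten from 50% to 55%: this step lies at the lower edge of that span, within a point of its end. Cut in two at their median reaction energy, +8.8 kcal/mol, these steps stand so: the less uphill half has its saddle points at a median of 52%, the other half at 53%: within a point of each other: in this class the two halves do not part; this step is of the less uphill half. From class to class: of the 154 classes computed alike, the third whose median reaction energies are the most downhill (-108.0 kcal/mol to -35.0 kcal/mol) has its classes' saddle points at a median of 26%, the middle third 39%, the third at the uphill end (-10.0 kcal/mol to +38.3 kcal/mol) 51%; this step's class, at +8.8 kcal/mol, is of the last third; for related steps textbooks know this direction, the more downhill the earlier the saddle point, as the Hammond postulate. Within 3 points of the median of this step's class: there lie eight of ten or more of its steps, and so much a next step of the class has to allow for.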